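I read the groups off the drawing first: `O=[C:4]1[O:6][C@@H:7]2[CH:1]=[CH:9][C@@:11]1(Cl)[C:8](C(F)F)=[CH:10]2>>O=[C:4]=[O:6].FC(F)[c:8]1[c:11](Cl)[cH:9][cH:1][cH:7][cH:10]1`. Chlorine sits on C11, a bridgehead. C11 also holds the carbonyl carbon C4. The difluoromethyl group sits on C8, right next to C11. C7, the other bridgehead, carries a hydrogen and the ring oxygen O6. C1 and C9 share a double bond, and so do C8 and C10. C4 and O6 form the ester bridge. Two bonds break as drawn: C11-C4 and C7-O6. On the right, C4 and O6 leave as carbon dioxide. The carbocycle stays behind as a benzene ring, with the chlorine and the difluoromethyl group on neighbouring carbons.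

The step drawn here, read from left to right, is a retro-Diels-Alder loss of carbon dioxide from the bicyclic adduct of a 2-pyrone and an alkyne.

Before any number, I take up the forecaster's reasoning. The forecaster expected the new benzene ring and the release of a very stable small molecule to pull the products down in energy. The forecaster reasoned that the ring taking shape at the saddle point would lower the climb against an ordinary break of two sigma bonds. The forecaster thought the chlorine on C11 should help the stretching of C11-C4. It judged that the difluoromethyl group on C8 should matter little.

Now I need a yardstick. Barriers are counted from the reactant at its lowest located minimum; unless something else is named they are given in electronic energy, in the gas phase, at ωB97M-V/def2-TZVP//B3LYP-D3(BJ)/def2-SVP.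

I go to the saddle point. The calculation finds a barrier in electronic energy above the reactant at its lowest located minimum at ωB97M-V/def2-TZVP//B3LYP-D3(BJ)/def2-SVP in the gas phase that comes to 18.8 kcal/mol. The blind forecast of 27.0 kcal/mol for the barrier in electronic energy above the reactant at its lowest located minimum at ωB97M-V/def2-TZVP//B3LYP-D3(BJ)/def2-SVP in the gas phase was 8.2 kcal/mol too high.

Next, the zero. I have one starting point so far. I try the other one on the path. Here I have a barrier in electronic energy above the minimum at the reactant end of the path at ωB97M-V/def2-TZVP//B3LYP-D3(BJ)/def2-SVP in the gas phase that comes to 18.8 kcal/mol.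

Now the method. With the saddle point and the minima on both sides kept as optimised at B3LYP-D3(BJ)/def2-SVP, the barrier in electronic energy above the reactant at its lowest located minimum in the gas phase comes to 13.9 kcal/mol at B3LYP-D3(BJ)/def2-SVP, 13.5 kcal/mol at B3LYP-D3(BJ)/6-31G(d), 19.1 kcal/mol at ωB97X-D/def2-SVP, 17.6 kcal/mol at ωB97X-D/def2-TZVP and 18.8 kcal/mol at ωB97M-V/def2-TZVP.

I take the shifts one at a time. I swap the basis set alone. In electronic energy in the gas phase, the change from B3LYP-D3(BJ)/def2-SVP to B3LYP-D3(BJ)/6-31G(d)//B3LYP-D3(BJ)/def2-SVP moves the barrier, counted from the reactant at its lowest located minimum, by 0.4 kcal/mol, which counts as about the same. Now I swap the functional and keep the basis set. In electronic energy in the gas phase, the change from B3LYP-D3(BJ)/def2-SVP to ωB97X-D/def2-SVP//B3LYP-D3(BJ)/def2-SVP raises the barrier, counted from the reactant at its lowest located minimum, by 5.2 kcal/mol. Then both change. In electronic energy in the gas phase, the change from B3LYP-D3(BJ)/def2-SVP to ωB97X-D/def2-TZVP//B3LYP-D3(BJ)/def2-SVP raises the barrier, counted from the reactant at its lowest located minimum, by 3.7 kcal/mol.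

That settles the climb for me. I move on to where the step leads.

I note a reaction energy in electronic energy between the minima at the two ends of the path at B3LYP-D3(BJ)/def2-SVP in the gas phase that comes to -57.8 kcal/mol. I then take a reaction energy in electronic energy between the minima at the two ends of the path at ωB97M-V/def2-TZVP//B3LYP-D3(BJ)/def2-SVP in the gas phase that comes to -52.1 kcal/mol. I finish with a reaction energy in electronic energy between the separate, relaxed molecules of the two sides at ωB97M-V/def2-TZVP//B3LYP-D3(BJ)/def2-SVP in the gas phase that comes to -48.8 kcal/mol. The blind forecast of -46.0 kcal/mol for the reaction energy in electronic energy between the separate, relaxed molecules of the two sides at ωB97M-V/def2-TZVP//B3LYP-D3(BJ)/def2-SVP in the gas phase was 2.8 kcal/mol too high.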